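`CCOC(=O)/[C:3]([C:6](C)=[O:7])=[C:1](\C)[CH3:9]`

H9-O7 has to form and H9-C9 has to break in this step: `CCOC(=O)/[C:3]([C:6](C)=[O:7])=[C:1](\C)[CH3:9]>>CCOC(=O)/[C:3](=[C:6](\C)[OH:7])[C:1](C)=[CH2:9]`. The step drawn here, read from left to right, is a [1,5] sigmatropic shift of hydrogen from a methyl group, cis to the carbonyl group, to the oxygen of an enone or enal, giving a dienol.

Read the drawing atom by atom. In the reactant, C1 carries two methyl groups, and C9 is the carbon of one of them, with H9 as one of its three hydrogens. C1 also has a double bond to C3. C3 carries the ester group and C6. C6 carries a methyl group and has a double bond to the oxygen O7, which holds no hydrogen. The atoms C9, C1, C3, C6 and O7 are linked in a chain, and H9 is the one atom that changes its partner, from the carbon at one end of this chain to the oxygen at the other.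

The double bonds along the chain change places in the drawing. C9-C1 rises to a double bond, C1-C3 drops to a single bond, C3-C6 rises to a double bond and C6-O7 drops to a single bond. In the drawn product, C9 is a methylene carbon with two hydrogens, O7 is a hydroxyl oxygen holding the former H9, and C1 still carries its other methyl group. The ester group stays on C3 with its atoms bonded as in the reactant, and neither structure carries a formal charge.

The path comes next, with its energies and bond orders. What follows is electronic energy at B3LYP-D3(BJ)/def2-SVP in the gas phase wherever nothing else is named, with each barrier counted from the minimum at the reactant end of the path. Charges are IAO charges and bond orders are Wiberg bond orders in the IAO basis.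

The atoms to watch are H9, O7 and C9, and the two distances to watch are H9-O7 and H9-C9. 6% into the stretch of the path in which the bonds change, the electronic energy at B3LYP-D3(BJ)/def2-SVP in the gas phase stands at 9.8 kcal/mol above the minimum at the reactant end of the path; H9-O7 is 1.84 Å long (bond order 0.05), H9-C9 is 1.10 Å long (0.87).

Where does the transition state lie? The transition state lies at 44% of the stretch of the path in which the bonds change.

How high is the transition state? The climb comes out as a barrier in electronic energy above the minimum at the reactant end of the path at B3LYP-D3(BJ)/def2-SVP in the gas phase that comes to 22.2 kcal/mol. Beside it stands a barrier in electronic energy above the minimum at the reactant end of the path at ωB97M-V/def2-TZVP//B3LYP-D3(BJ)/def2-SVP in the gas phase that comes to 26.8 kcal/mol.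

How much of their change in bond order have H9-O7 and H9-C9 made at the transition state? The two forming and breaking bonds have made 51% of their change in bond order at the transition state, on average: by that measure (under 40% early, over 60% late) it is central; where it lies on the way, in per cent of the stretch, is another measure. Along the path the bonds change in one stage.

Now turn back to H9, with O7 and C9 in view, on the product side of the transition state. 52% into the stretch of the path in which the bonds change, the electronic energy at B3LYP-D3(BJ)/def2-SVP in the gas phase stands at 19.7 kcal/mol above the minimum at the reactant end of the path; H9-O7 is 1.12 Å long (bond order 0.55), H9-C9 is 1.49 Å long (0.28).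

At 52% of that stretch the path is not yet at its end: the energy there lies 14.7 kcal/mol above the minimum at the product end of the path. The step as drawn carries a reaction energy of 5.0 kcal/mol in electronic energy between the minima at the two ends of the path at B3LYP-D3(BJ)/def2-SVP in the gas phase.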